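Student: From the drawings alone, how high a barrier and what kind of transition state would one have written down for this step, and how does that compare with the calculation?

Let us begin with what the forecaster had to work with. It saw the two reactants, `C[C:1](C)=[N+:7]=[CH-:6]` and `O1[CH2:5][CH2:3]1`, the product `C[C:1]1(C)[N:7]=[CH:6][CH2:3]O[CH2:5]1`, and the list of bonds that change. It saw no energy, no length and no bond order. Read the structures yourself. In the ylide, C1 carries two methyl groups and is bonded to N7, and N7 is bonded to C6. In the epoxide, C5 and C3 are bonded to each other and to the oxygen. In the product, C3-C6 is a new bond, C1-C5 is a new bond, and C5-C3 is lost, so the oxygen now sits between two methylene groups in a six-membered ring.

The forecaster reasoned that breaking a carbon-carbon single bond while two others form is demanding. It argued that the saturated ring carbons offer no low acceptor orbital. It expected the breaking bond to stretch a good deal before the new bonds could repay anything, so the barrier should be high. The forecaster thought that the reactivity of the ylide would keep the barrier from going higher than its estimate. On C1-C5, the forecaster reasoned that the two methyl groups make C1 the weaker nucleophilic terminus, so it expected a long distance there. For C5-C3 it expected a bond clearly stretched but not broken. The forecaster judged that a strongly energy-releasing step with a long forming bond should have an early transition state.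

The RGD1 data set gives the saddle point and the energies: electronic energies at B3LYP-D3/TZVP in the gas phase, each side as the set optimised it, each molecule on its own. Ours, on the set's geometries, are the bond orders (Wiberg, IAO basis) and the IAO charges, at B3LYP-D3(BJ)/def2-SVP. The set assigned the saddle point to this reaction with a trained classifier, and it reports no path followed from it at a DFT level.

At the saddle point the reacting atoms form a ring of five atoms. Look at the crowded terminus of the ylide, where the optimised structure has C1-C5 measuring 2.29 Å at the transition state. The forecast of 2.50 Å for C1-C5 was 0.21 Å too long. Its partner on the other side shows C3-C6 measuring 2.24 Å, and on the bond orders of the pair, the bond order of C3-C6 at the transition state, 0.36, and that of C1-C5, 0.33, are about the same. Inside the epoxide the calculation finds C5-C3 measuring 1.80 Å at the transition state. About that epoxide bond, the forecast of 1.95 Å for C5-C3 was 0.15 Å too long, which counts as a hit.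

Next comes how much of each change is present in this one picture: C3-C6 has made 36% of its change in bond order, C1-C5 has made 34% of its change in bond order, and C5-C3 has made 41% of its change in bond order. On average the three forming and breaking bonds stand at 37% of their change in bond order. As for where the saddle point stands between the two sides, the blind forecast that the transition state would be early holds: the saddle point is early.

Now the energies. The two sides are separated by a reaction energy that comes to -71.1 kcal/mol. For the back reaction the data set has a 118.1 kcal/mol reverse barrier above the product. In the forward direction the computed climb is a 47.0 kcal/mol barrier above the separate reactants. Turning to the height of that climb, the blind forecast of 47.0 kcal/mol for the barrier was exactly right, which counts as a hit.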